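In the diene `F[C:4]([CH:1]=[CH2:5])=[CH2:2]`, fluorine sits on the inner carbon C4, next to the terminal methylene carbon C2; the other inner carbon, C1, bears a hydrogen and stands next to the terminal methylene carbon C5. In the second reactant, `CO/[CH:3]=[CH:9]/[N+](=O)[O-]`, a methoxy group sits on C3 and a nitro group on C9, the two groups drawn trans across the C3-C9 double bond. The nitro nitrogen carries a formal positive charge and one of its oxygens a formal negative charge. The product, `CO[C@@H:3]1[CH2:5][CH:1]=[C:4](F)[CH2:2][C@H:9]1[N+](=O)[O-]`, is one molecule, a fluorinated cyclohexene with its six ring atoms drawn in the order C3, C5, C1, C4, C2, C9. The step drawn here, read from left to right, is a Diels-Alder reaction. Two bonds form: C5-C3 joins the diene end beside C1 to the carbon bearing the methoxy group, and C2-C9 joins the diene end beside C4 to the carbon bearing the nitro group. C5-C1 and C4-C2 each drop to a single bond. C3-C9 drops to a single bond as well. C1-C4 rises to a double bond, and the fluorine of the product stands on this double bond. C3 and C9 are drawn as stereocentres, each with a defined configuration. At the transition state the reacting atoms form a ring of six atoms, and its shape is exo, with nitro as the reference group. Both reaction energies are differences between the separate, relaxed molecules of the two sides, product side less reactant side; the geometries, the harmonic frequencies and the energies all come from one level, B3LYP-D3(BJ)/def2-SVP in the gas phase; in this class two molecules become one. In electronic energy the reaction energy is -42.0 kcal/mol, with zero-point energy -37.3 kcal/mol: this step's correction comes to +4.7 kcal/mol. Zero-point energy is what vibrations hold even at absolute zero; two molecules end as one, so free motion has turned into further vibrations, and the product side holds more zero-point energy. Over 22,029 computed steps of every class in which two molecules become one (up to 28 non-hydrogen atoms), the corrections have their median at +4.5 kcal/mol; +3.4 kcal/mol to +5.6 kcal/mol holds four in five; where no class is known, add 4.5 kcal/mol to the electronic reaction energy and keep a margin of 1.1 kcal/mol. That count is mostly of cycloadditions, though, and a whole class of any kind can lie outside its margin. Among 4,083 counted steps of this class the median correction is +5.1 kcal/mol; +3.6 kcal/mol to +5.6 kcal/mol holds four in five; this step's own correction lies inside that range. With the class known, add 5.1 kcal/mol to a further step's electronic reaction energy to get the one with zero-point energy, with a margin of 1.5 kcal/mol, that range's farthest reach from its median; the two margins come from how far the corrections scatter; the error of the level itself is in neither. Here the rule by the count of molecules yields -37.5 kcal/mol and the calculation -37.3 kcal/mol: a gap of 0.2 kcal/mol, inside that rule's margin of 1.1 kcal/mol. By the class's median, -42.0 kcal/mol plus 5.1 kcal/mol, the estimate for this step is -36.9 kcal/mol: a gap of 0.4 kcal/mol to the computed -37.3 kcal/mol, inside the class's margin of 1.5 kcal/mol; on this step the rule by the count of molecules is the closer of the two.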